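The bonds to be made in `Clc1ccc([N:4]=[N+:6]=[N-:3])cc1.Fc1cc(F)cc([C:1]#[N:2])c1>>Fc1cc(F)cc(-[c:1]2[n:4](-c3ccc(Cl)cc3)[n:6][n:3][n:2]2)c1` are N4-C1 and N3-N2. N4 is the azide nitrogen that carries the chlorophenyl ring, N3 is the terminal nitrogen of the azide, and N6 stands between them. C1 is the carbon of the cyano group and bears the difluorophenyl ring, while N2 is the nitrogen of that group. No bond is drawn as lost outright: N6 and N3 stay linked, as do C1 and N2. Closing N4-C1 and N3-N2 joins the two molecules into a five-membered ring of one carbon and four nitrogens, in the sequence C1, N4, N6, N3, N2, with the two aryl rings on the neighbouring atoms C1 and N4.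

The step drawn here, read from left to right, is a 1,3-dipolar cycloaddition of an organic azide to a cyano group.

The saddle point and the minima on both sides were optimised at B3LYP-D3(BJ)/def2-SVP, the geometry's own level. The two other levels, ωB97M-V/def2-TZVP and ωB97X-D/def2-TZVP, enter as single points on those structures. How high is the barrier at the level that produced the structures, and what is the energy of the step from reactants to product? What do the two single-point levels give for these same quantities, and by how much does each barrier differ from the first figure?

The setting, unless another is named: electronic energy, B3LYP-D3(BJ)/def2-SVP, the gas phase, with a barrier measured from the separated molecules. For the climb from the two reactants to the saddle point, the calculation gives a 21.1 kcal/mol barrier at B3LYP-D3(BJ)/def2-SVP in the gas phase, in electronic energy, above the separated molecules. Between the two ends of the step stands a -28.5 kcal/mol reaction energy at B3LYP-D3(BJ)/def2-SVP in the gas phase, in electronic energy, between the separate, relaxed molecules of the two sides.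

The first single-point level to take up is ωB97M-V/def2-TZVP. On the saddle point, its energies yield a 25.5 kcal/mol barrier at ωB97M-V/def2-TZVP//B3LYP-D3(BJ)/def2-SVP in the gas phase, in electronic energy, above the separated molecules. For the two ends of the step, the same level yields a -30.8 kcal/mol reaction energy at ωB97M-V/def2-TZVP//B3LYP-D3(BJ)/def2-SVP in the gas phase, in electronic energy, between the separate, relaxed molecules of the two sides. Set against B3LYP-D3(BJ)/def2-SVP, ωB97M-V/def2-TZVP//B3LYP-D3(BJ)/def2-SVP raises the barrier, counted from the separated molecules, by 4.4 kcal/mol; both barriers are in electronic energy in the gas phase.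

The remaining level is ωB97X-D/def2-TZVP. Its single point on the saddle point comes out as a 28.0 kcal/mol barrier at ωB97X-D/def2-TZVP//B3LYP-D3(BJ)/def2-SVP in the gas phase, in electronic energy, above the separated molecules. The two ends of the step are then separated by a -29.4 kcal/mol reaction energy at ωB97X-D/def2-TZVP//B3LYP-D3(BJ)/def2-SVP in the gas phase, in electronic energy, between the separate, relaxed molecules of the two sides. Set against B3LYP-D3(BJ)/def2-SVP, ωB97X-D/def2-TZVP//B3LYP-D3(BJ)/def2-SVP raises the barrier, counted from the separated molecules, by 6.9 kcal/mol; both barriers are in electronic energy in the gas phase.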